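`COC(=O)C[C:9](C)([CH3:4])[Se@:7](C)=[O:6]`

Selenium, two methyl groups and a methylene carrying the ester sit on C9 in the step as drawn: `COC(=O)C[C:9](C)([CH3:4])[Se@:7](C)=[O:6]>>COC(=O)C[C:9](C)=[CH2:4].C[Se:7][OH:6]`. The step drawn here, read from left to right, is a selenoxide syn elimination.

What stands on the left? The one reactant, `COC(=O)C[C:9](C)([CH3:4])[Se@:7](C)=[O:6]`, is a methyl ester whose chain reaches C9 through that methylene. One of the two methyl groups on C9 is C4, and C4 carries the hydrogen H4 among its three hydrogens. Se7 has three neighbours: C9, O6, drawn with a double bond, and a methyl group of its own.

What stands on the right? There are two molecules. The first, `[CH2:4]=[C:9](C)CC(=O)OC`, is still a methyl ester, and its chain now ends in an alkene between C9 and the methylene end C4. The second, `C[Se:7][OH:6]`, is a small selenium compound in which Se7 carries a methyl group and O6, and O6 carries the former H4.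

Which bonds are new and which are gone? H4-O6 is the new bond. H4-C4 breaks, and C9-Se7 breaks. H4 passes from C4 to O6, and C4-C9 rises to a double bond. The bond between selenium and oxygen, drawn double on the left, is drawn single on the right.

By reaction energy is meant the difference between the separate, relaxed molecules of the two sides; the geometries come from B3LYP-D3(BJ)/def2-SVP and stay the same at both levels; electronic energies in the gas phase are used throughout.

At B3LYP/def2-SVP this step's reaction energy is -5.3 kcal/mol; at B3LYP-D3(BJ)/def2-SVP it is 4.6 kcal/mol; that is a shift of +9.9 kcal/mol; the two levels give the reaction energy opposite signs.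

Over 151 counted steps of this class, the shift has its median at +9.7 kcal/mol; +6.7 kcal/mol to +11.8 kcal/mol holds eight of ten; this step, not one of those counted, lies inside that span.

With a further step of this class in hand, the estimate of the reaction energy at B3LYP-D3(BJ)/def2-SVP is the value at B3LYP/def2-SVP plus 9.7 kcal/mol, allowing 3.0 kcal/mol (how far that span reaches from its median); that margin is on the change of level alone.

For this step the rule yields -5.3 kcal/mol plus 9.7 kcal/mol, that is 4.4 kcal/mol; at B3LYP-D3(BJ)/def2-SVP the calculation gives 4.6 kcal/mol, 0.2 kcal/mol away, inside the margin; the rule aside, 9.9 kcal/mol separates the value at B3LYP/def2-SVP from the value at B3LYP-D3(BJ)/def2-SVP.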